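Two amino groups and a hydroxyl group stand on the carbon-carbon double bond of the reactant `N/[C:6](O)=[C:3](\N)[C:4](=[O:9])[CH3:5]`: C6 bears an amino group and the hydroxyl group, and C3 bears another amino group and is bonded to C4, the carbonyl carbon of an acetyl group whose methyl carbon is C5 and whose oxygen is O9. The product as drawn is `N[C@@:6](O)([C:3](N)=[C:4]=[O:9])[CH3:5]`. The bonds that change in this step: a carbon-carbon bond forms, a carbon-carbon bond breaks, a carbon-carbon single bond becomes a double bond and a carbon-carbon double bond becomes a single bond; the members of its class, steps that start from one molecule, drawn from two public data sets and recomputed here, share this pattern. In the steps of one class the same bonds change and the same ones share an atom; the members have at most 10 non-hydrogen atoms. Each side is one neutral open-chain molecule. Neither C6 nor C3 bears a hydrogen in the reactant, and the three hydrogens drawn on carbon all sit on C5. In this step C5-C4 breaks and C5-C6 forms, so the methyl group is bonded to the carbon that holds the amino and hydroxyl groups. C6-C3 drops to a single bond, and C3-C4 rises to a double bond. At the saddle point C3, C4, C5 and C6 form a four-membered ring, and O9 lies outside it. What is new in the product is a ketene unit: C4 now bears just C3 and O9, each by a double bond, and C6 is a stereocentre, drawn with one configuration, bearing the methyl group, the amino group, the hydroxyl group and C3. The two barriers told here count from the minimum at the reactant end of the path; in this class one molecule passes through the saddle point; all at B3LYP-D3(BJ)/def2-SVP, geometries and harmonic frequencies too, as an ideal gas at 298.15 K and 1 atm. The Gibbs free energy of activation is the electronic barrier plus the changes in zero-point energy and thermal enthalpy, plus the entropy term, which is minus the temperature times the change in entropy. A correction of -3.1 kcal/mol leads from this step's barrier of 72.7 kcal/mol in electronic energy to 69.6 kcal/mol in free energy. The entropy term alone comes to -0.4 kcal/mol: a single molecule keeps its translation and nearly all its rotation on the way to the saddle point. The class is counted over 812 steps: their median correction is -2.1 kcal/mol, and four in five of them fall between -3.8 kcal/mol and -0.1 kcal/mol; the step told here lies inside that range. With 2.1 kcal/mol taken off, the electronic barrier met the barrier in free energy within 2.0 kcal/mol in at least four of five counted steps; the same serves for a further step of the class. Here: 70.6 kcal/mol with the median correction, 69.6 kcal/mol by the calculation: 1.0 kcal/mol apart, inside the margin.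

How often such an estimate holds was counted on some computed cases of the class; for further cases it may hold less often.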